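`O=C[C@H:9]([O:6][CH:8]=[O:5])[CH2:7]c1ccco1`

H7-O5 has to form, while H7-C7 and C9-O6 have to break, in `O=C[C@H:9]([O:6][CH:8]=[O:5])[CH2:7]c1ccco1>>[OH:5][CH:8]=[O:6].O=C/[CH:9]=[CH:7]\c1ccco1`.

The step drawn here, read from left to right, is an ester pyrolysis (syn elimination of an acid from a carboxylic or carbonic ester).

What do the structures alone demand? H7 is bonded to C7, the carbon that bears the five-membered ring, and it has to end on O5, the carbonyl oxygen of the formyl group on O6. C9 carries the aldehyde group and has to give up O6. In the same step C7-C9 rises to a double bond, O6-C8 rises to a double bond, and C8-O5 drops to a single bond. Two separate molecules leave: the acid `O=CO` and the unsaturated aldehyde `O=C/C=C\c1ccco1`.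

A drawing carries no energy, so the next thing to pin down is the saddle point. It and the minima on both sides were optimised at B3LYP-D3(BJ)/def2-SVP. At the saddle point the reacting atoms H7, O5, C8, O6, C9 and C7 form a ring of six atoms, and the aldehyde carbonyl group is s-trans to the forming C7-C9 double bond. Every other level here is a single point on those same structures.

That leaves open questions. How much does the barrier depend on the level? Which way does each level shift it? How high is it at each level? And what does each level give for the two sides of the step?

Unless something else is named, barriers are counted from the reactant at its lowest located minimum and given in electronic energy, in the gas phase, at B3LYP-D3(BJ)/def2-SVP. A sceptic asks first what a new level does while the structures stay untouched. For the first single-point level, with B3LYP-D3(BJ)/def2-SVP as the reference, M06-2X/6-31G(d)//B3LYP-D3(BJ)/def2-SVP gives a barrier, counted from the reactant at its lowest located minimum, that is 10.4 kcal/mol higher, in electronic energy in the gas phase. The second single-point level has its own shift: with B3LYP-D3(BJ)/def2-SVP as the reference, ωB97X-D/def2-SVP//B3LYP-D3(BJ)/def2-SVP gives a barrier, counted from the reactant at its lowest located minimum, that is 5.8 kcal/mol higher, in electronic energy in the gas phase.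

Shifts alone leave the heights open, so what are the barriers themselves? One set of structures, the saddle point and the minima on both sides as optimised at B3LYP-D3(BJ)/def2-SVP, gives a barrier in electronic energy above the reactant at its lowest located minimum in the gas phase of 47.5 kcal/mol at B3LYP-D3(BJ)/def2-SVP, 57.9 kcal/mol at M06-2X/6-31G(d) and 53.3 kcal/mol at ωB97X-D/def2-SVP.

The two ends of the step still need checking, each side taken on its own. The calculation arrives first at a reaction energy of 10.0 kcal/mol at B3LYP-D3(BJ)/def2-SVP in the gas phase, in electronic energy, between the separate, relaxed molecules of the two sides. Next stands a reaction energy of 18.8 kcal/mol at M06-2X/6-31G(d)//B3LYP-D3(BJ)/def2-SVP in the gas phase, in electronic energy, between the separate, relaxed molecules of the two sides. Third comes a reaction energy of 14.8 kcal/mol at ωB97X-D/def2-SVP//B3LYP-D3(BJ)/def2-SVP in the gas phase, in electronic energy, between the separate, relaxed molecules of the two sides.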